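Drawn out, the reaction is `COc1ccc([C:1]#[N+:8][CH2-:4])cc1.FC(F)C[C:7]#[CH:5]>>COc1ccc([C:1]2=[N:8][CH2:4][C:7](CC(F)F)=[CH:5]2)cc1`. Look first at the atoms that react. C1 carries an aryl ring with a methoxy group para to it, and its triple bond runs to N8, which has the positive charge. N8 also holds C4, a methylene end with the negative charge. In the alkyne, C5 is the terminal carbon and bears a hydrogen, while C7 bears a difluoroethyl group. As drawn, from left to right, this step is a 1,3-dipolar cycloaddition of a nitrile ylide to an alkyne. C1-C5 and C4-C7 form, C1-N8 drops from a triple to a double bond, and C5 and C7 stay joined by a double bond in the product. The product carries a ring of five atoms.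

How high is the saddle point on the way there? And which number does the word barrier stand for, when one saddle point can be quoted in several ways?

What follows is electronic energy at ωB97M-V/def2-TZVP on geometries from B3LYP-D3(BJ)/def2-SVP in the gas phase wherever nothing else is named, with each barrier counted from the separated molecules. The calculation gives a 7.9 kcal/mol barrier in electronic energy above the separated molecules at ωB97M-V/def2-TZVP//B3LYP-D3(BJ)/def2-SVP in the gas phase for this step. Next on the ladder stands an 8.5 kcal/mol barrier in electronic energy with zero-point energy above the separated molecules at ωB97M-V/def2-TZVP//B3LYP-D3(BJ)/def2-SVP in the gas phase. Then comes an 8.4 kcal/mol barrier in enthalpy above the separated molecules at ωB97M-V/def2-TZVP//B3LYP-D3(BJ)/def2-SVP in the gas phase.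

The quantity that enters a rate expression is the cost of reaching the transition state once thermal motion at a given temperature is counted in. The first such figure for this step is a 19.9 kcal/mol barrier in free energy (harmonic, 1 atm) above the separated molecules at ωB97M-V/def2-TZVP//B3LYP-D3(BJ)/def2-SVP in the gas phase. The low-mode treatment gives a 21.6 kcal/mol barrier in free energy (low modes after Grimme, 1 atm) above the separated molecules at ωB97M-V/def2-TZVP//B3LYP-D3(BJ)/def2-SVP in the gas phase. With the standard state changed, the harmonic figure reads as an 18.0 kcal/mol barrier in free energy (harmonic, 1 M) above the separated molecules at ωB97M-V/def2-TZVP//B3LYP-D3(BJ)/def2-SVP in the gas phase. The same change applied to the low-mode figure gives a 19.8 kcal/mol barrier in free energy (low modes after Grimme, 1 M) above the separated molecules at ωB97M-V/def2-TZVP//B3LYP-D3(BJ)/def2-SVP in the gas phase.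

Now hold the structures fixed and change only the method. Keeping the structures of the saddle point and of the minima on both sides as B3LYP-D3(BJ)/def2-SVP gave them, the barrier in electronic energy above the separated molecules in the gas phase is 5.1 kcal/mol at B3LYP-D3(BJ)/def2-SVP, 6.6 kcal/mol at B3LYP-D3(BJ)/def2-TZVP, 6.1 kcal/mol at M06-2X/6-31G(d) and 7.9 kcal/mol at ωB97M-V/def2-TZVP. One pair among these methods shares a functional. Going from B3LYP-D3(BJ)/def2-SVP to B3LYP-D3(BJ)/def2-TZVP//B3LYP-D3(BJ)/def2-SVP, in electronic energy in the gas phase, raises the barrier, counted from the separated molecules, by 1.5 kcal/mol.

What does a continuum solvent do to the bare barrier? Going from the gas phase to a conductor-like polarizable continuum model of acetonitrile at B3LYP-D3(BJ)/def2-SVP, in electronic energy, raises the barrier, counted from the separated molecules, by 1.4 kcal/mol. The second model of that solvent comes next. Going from the gas phase to the SMD (solvation model based on density) continuum model of acetonitrile at B3LYP-D3(BJ)/def2-SVP, in electronic energy, raises the barrier, counted from the separated molecules, by 1.6 kcal/mol. Then the other solvent. Going from the gas phase to a conductor-like polarizable continuum model of toluene at B3LYP-D3(BJ)/def2-SVP, in electronic energy, moves the barrier, counted from the separated molecules, by 0.8 kcal/mol, which counts as about the same. Its second model completes the set. Going from the gas phase to the SMD (solvation model based on density) continuum model of toluene at B3LYP-D3(BJ)/def2-SVP, in electronic energy, raises the barrier, counted from the separated molecules, by 1.2 kcal/mol.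

That leaves where the step leads. The step has a reaction energy in electronic energy between the minima at the two ends of the path at B3LYP-D3(BJ)/def2-SVP in the gas phase that comes to -89.0 kcal/mol. It also has a reaction energy in electronic energy between the minima at the two ends of the path at ωB97M-V/def2-TZVP//B3LYP-D3(BJ)/def2-SVP in the gas phase that comes to -92.4 kcal/mol.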